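At the reactant end of the path two separate molecules stand, and the reaction as drawn is `CC(=O)[N-:8]/[N+:2](C)=[N:7]/C.COC[CH:4]=[CH2:3]>>COC[C@H:4]1[N:7](C)[N:2](C)[N:8](C(C)=O)[CH2:3]1`. In `C/[N:7]=[N+:2](\C)[N-:8]C(C)=O` a chain of three nitrogens runs from N8, which carries the acetyl group and the formal negative charge, through N2, which carries a methyl group and the formal positive charge, to N7, which carries the other methyl group and is joined to N2 by a double bond. In `[CH2:3]=[CH:4]COC` the double bond joins C3, a methylene end, to C4, which carries the methoxymethyl group. As drawn, from left to right, this step is a 1,3-dipolar cycloaddition of an azimine to an alkene.

Two bonds form, N7-C4 and N8-C3. N7-N2 drops to a single bond, and C4-C3 drops to a single bond. The drawn product is `COC[C@@H:4]1[CH2:3][N:8](C(C)=O)[N:2](C)[N:7]1C`, with a five-membered ring of three nitrogens and two carbons. In that ring N2 stands between N7 and N8, C4 is bonded to N7, and C3 is bonded to N8. The acetyl group stays on N8, each methyl group stays on its nitrogen, and the methoxymethyl group stays on C4. No formal charge remains in the drawing.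

What the drawing leaves open is where on the path the transition state lies, how high it stands, and how the two new bonds share out their change. In what follows, energies are given in electronic energy at B3LYP-D3(BJ)/def2-SVP in the gas phase, unless something else is named, and a barrier is counted from the complex of the two partners. For the bonds, the bond orders are of Wiberg's kind, in the IAO basis.

The atoms to watch are N7 with C4 and N8 with C3. In the calculation, at 3% of the stretch of the path in which the bonds change the electronic energy at B3LYP-D3(BJ)/def2-SVP in the gas phase is 3.8 kcal/mol above the complex of the two partners, with N7-C4 at 2.69 Å (bond order 0.06), N8-C3 at 2.65 Å (0.06).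

Where does the transition state lie? The transition state comes at 52% of the stretch of the path in which the bonds change. How high does it stand? The calculation gives an 11.1 kcal/mol barrier in electronic energy above the complex of the two partners at B3LYP-D3(BJ)/def2-SVP in the gas phase, and beside it stands a 16.6 kcal/mol barrier in electronic energy above the complex of the two partners at ωB97M-V/def2-TZVP//B3LYP-D3(BJ)/def2-SVP in the gas phase.

At that point of the path, look again at N7-C4 and N8-C3. At 52% of the stretch of the path in which the bonds change the electronic energy at B3LYP-D3(BJ)/def2-SVP in the gas phase is 11.1 kcal/mol above the complex of the two partners, with N7-C4 at 2.13 Å (bond order 0.38), N8-C3 at 2.13 Å (0.35). The point at 52% of that stretch is not the path's end: its energy stands 43.9 kcal/mol above the minimum at the product end of the path. The step has a -32.8 kcal/mol reaction energy in electronic energy between the minima at the two ends of the path at B3LYP-D3(BJ)/def2-SVP in the gas phase.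

Do N7-C4 and N8-C3 change together or one after the other? Along the path N7-C4 and N8-C3 change together.

How far have the bond changes come at the transition state? Judged by how far the bond changes have come, the transition state is early, and N7-C4 and N8-C3 are about equally far along at the transition state.

Where does each of the two new bonds reach its midpoint? N7-C4 reaches half of its change at 60% of the stretch of the path in which the bonds change, and N8-C3 reaches half of its change at 62% of that stretch. Along the path the bonds change in one stage.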